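Class, this is the drawing that gave the forecaster its first thought: `c1(N2C[C@H]3NC[C@@H]2C3)csc2ccc[n:2]c12.c1c(F)ccc([CH2:8][Br:5])c1>>[n+:2]1(c2c(ccc1)scc2N1C[C@H]2NC[C@@H]1C2)[CH2:8]c1ccc(F)cc1.[Br-:5]`. The forecaster thought first of charge: two neutral partners would become a cation and an anion, and separating them should be costly. The change drawn is a displacement of halide from an alkyl halide by a pyridine-type ring nitrogen. Read the drawing with me. N2 is a ring nitrogen, and C8 carries the bromine and the fluorinated ring.

What might ease the step? The forecaster expected the benzylic position to help, since the attached ring should stabilise the carbon at the transition state. It reasoned that the para fluorine would have little net effect. The forecaster judged that the fused ring with its amino group should make N2 a somewhat better nucleophile than plain pyridine.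

And what might stand against it? The forecaster expected a moderate penalty from the bicyclic diamine beside N2. The forecaster also thought that the two rings might stack in the reactant pair, and that this should raise the barrier.

How did the forecaster picture the transition state? It reasoned that the transition state should be late, because charge separation would have to progress far before ionic attraction paid back. The forecaster expected the carbon-bromine bond to be well stretched and the new nitrogen-carbon bond to be substantially formed. The forecaster concluded with a guess for the barrier and a length for each of the two bonds.

Now open the calculation. Behind both geometries and energies stands the neural network potential OrbMol v2. The zero is the partners' complex, with gas-phase free energy (Grimme's treatment of low modes, at 298 K and 1 atm), where nothing else is named.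

How high is the barrier? The calculation returns a barrier of 36.9 kcal/mol. The blind guess of 23.0 kcal/mol for the barrier lies 13.9 kcal/mol under the calculated value. One starting conformer stands behind the barrier.

Now look at the geometry around C8. You read an angle N2-C8-Br5 of 161° in the transition structure. GFN2-xTB supplied charges and Wiberg bond orders. Beside that angle stand an N2-C8 bond order of 0.40 at the transition state and a C8-Br5 bond order of 0.39.

Take the bonds one at a time. C8-Br5 is the bond that breaks. Compare C8-Br5 at 1.96 Å in the path's first minimum with C8-Br5 of length 2.65 Å at the saddle point. The guess of 2.55 Å for C8-Br5 is 0.10 Å shorter than the calculated value.

N2-C8 is the new bond. Here you set N2-C8 at 1.49 Å at the end of the path beside N2-C8 of length 1.94 Å in the transition state. The forecast of 2.05 Å for N2-C8 is 0.11 Å longer than the calculated value. The potential was built to copy ωB97M-V/def2-TZVPD.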